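The bonds that have to be made and broken are read by their atom labels from the step as drawn: `C/[N:9]=[N+:6](\C)[N-:2]C(=O)C(F)(F)F.CO[C:5](C)=[CH2:3]>>CO[C@@:5]1(C)[N:9](C)[N:6](C)[N:2](C(=O)C(F)(F)F)[CH2:3]1`. As drawn, from left to right, this step is a 1,3-dipolar cycloaddition of an azimine to an alkene. N9-C5 and N2-C3 are the new bonds on the product side, and neither pair of atoms is joined on the reactant side. No bond breaks outright. N9-N6, drawn double in the azimine, drops to a single bond, and C5-C3, drawn double in the alkene, drops to a single bond.

The azimine, `C/[N:9]=[N+:6](\C)[N-:2]C(=O)C(F)(F)F`, is an open chain of three nitrogen atoms. N9 at one end of that chain carries a methyl group, and the middle atom N6 carries a second methyl group and a formal positive charge. N2 at the other end carries a formal negative charge and a trifluoroacetyl group, attached through its carbonyl carbon. In the alkene, `[CH2:3]=[C:5](C)OC`, C3 is the methylene end, and C5 bears a methoxy group and a methyl group. N9-C5 therefore joins the methyl-bearing end of the azimine to the alkene carbon with the methoxy group, and N2-C3 joins the acylated end to the methylene carbon.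

The product, `CO[C@:5]1(C)[CH2:3][N:2](C(=O)C(F)(F)F)[N:6](C)[N:9]1C`, is one molecule with a saturated five-membered ring of three nitrogen atoms and two carbon atoms, and all its atoms are drawn free of formal charge. C5 is a stereocentre in this ring, drawn with one configuration.

In this class two molecules become one; energies, geometries and harmonic frequencies alike come from B3LYP-D3(BJ)/def2-SVP, gas phase; the two reaction energies told here are taken between the separate, relaxed molecules of the two sides, as the product side's energy less the reactant side's; 298.15 K, every species an ideal gas at 1 atm. This step's reaction energy: -38.6 kcal/mol in electronic energy, -19.6 kcal/mol in free energy; the correction is +19.0 kcal/mol. Two molecules end as one, so free motion has turned into vibration: the entropy term alone comes to +15.9 kcal/mol; the rest of the correction, +3.1 kcal/mol, is zero-point energy and thermal enthalpy. Leaving the class aside and counting all 22,021 computed steps in which two molecules become one, none larger than 28 non-hydrogen atoms, the median correction is +18.1 kcal/mol, four in five from +16.1 kcal/mol to +19.7 kcal/mol; for a step whose class is not counted, that gives: electronic reaction energy plus 18.1 kcal/mol, margin 2.0 kcal/mol. The margin is too narrow for some kinds of joining, though, whose correction is only about 15 kcal/mol. +19.0 kcal/mol is the median correction of 232 counted steps of this one class; four in five of them lie from +17.4 kcal/mol to +19.8 kcal/mol; this step's own correction lies inside that range. Knowing the class sharpens the estimate: add 19.0 kcal/mol to the electronic reaction energy of a further step to reach the one in free energy, margin 1.6 kcal/mol, that range's farthest reach from its median; a margin here is on the correction alone, not on the reaction energy's own accuracy. The coarser rule, worked on this step, gives -20.5 kcal/mol where the calculation has -19.6 kcal/mol: 0.9 kcal/mol apart, inside the coarser rule's margin of 2.0 kcal/mol. With the class's median, -38.6 kcal/mol plus 19.0 kcal/mol, the estimate for this step, -19.6 kcal/mol, meets the computed value to the tenth; of the two the class's rule lands nearer.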